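Start with the ring of five atoms in which the bonds change, and read it off the drawing: `[CH:2]#[N+:4][NH-:6].CCN(C)[C:5]#[N:3]>>CCN(C)[c:5]1[nH:6][n:4][cH:2][n:3]1`. As drawn, from left to right, this step is a 1,3-dipolar cycloaddition of a nitrile imine to a nitrile. Walk round the ring and you pass C2, N4, N6, C5 and N3. You already have N4-N6, C2-N4 and N3-C5 in the two reactants, and two new bonds, C2-N3 and N6-C5, close the ring. The left-hand partner carries a positive formal charge on N4 and a negative one on N6; the product has neither. C5 bears the nitrogen with the ethyl and methyl groups, and in the product N6 keeps its hydrogen.

What do you want to know about this closure? How high is the barrier, where does the count start, and what happens to the number when the level or the medium changes? First a convention: barriers are counted from the separated molecules; unless something else is named they are given in electronic energy, in the gas phase, at ωB97M-V/def2-TZVP//B3LYP-D3(BJ)/def2-SVP.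

How high, then? The calculation finds a barrier in electronic energy above the separated molecules at ωB97M-V/def2-TZVP//B3LYP-D3(BJ)/def2-SVP in the gas phase that comes to 6.9 kcal/mol. Where else can you start? At the complex of the two partners, the minimum at the reactant end of the path. From that minimum you meet a barrier in electronic energy above the complex of the two partners at ωB97M-V/def2-TZVP//B3LYP-D3(BJ)/def2-SVP in the gas phase that comes to 14.3 kcal/mol. How far apart do the two zeros lie on the level of the geometry? Counted from the complex of the two partners the barrier in electronic energy at B3LYP-D3(BJ)/def2-SVP in the gas phase is 10.0 kcal/mol higher than counted from the separated molecules. Keep basis-set superposition in mind: with a double-zeta basis, partners that sit close use each other's basis functions, so the complex and the saddle point both come out a few kcal/mol too low relative to the separated molecules.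

Now hold the geometries and change the level. What does each one give? The barrier in electronic energy above the separated molecules in the gas phase, always with the saddle point and the minima on both sides as optimised at B3LYP-D3(BJ)/def2-SVP, comes to 3.7 kcal/mol at B3LYP-D3(BJ)/def2-SVP, 8.5 kcal/mol at B3LYP/6-31G(d), 6.8 kcal/mol at B3LYP-D3(BJ)/def2-TZVP, 3.4 kcal/mol at PBE0-D3(BJ)/def2-SVP and 6.9 kcal/mol at ωB97M-V/def2-TZVP. Set each against the level of the geometry. Going from B3LYP-D3(BJ)/def2-SVP to B3LYP/6-31G(d)//B3LYP-D3(BJ)/def2-SVP, in electronic energy in the gas phase, raises the barrier, counted from the separated molecules, by 4.8 kcal/mol. Going from B3LYP-D3(BJ)/def2-SVP to B3LYP-D3(BJ)/def2-TZVP//B3LYP-D3(BJ)/def2-SVP, in electronic energy in the gas phase, raises the barrier, counted from the separated molecules, by 3.1 kcal/mol. Going from B3LYP-D3(BJ)/def2-SVP to PBE0-D3(BJ)/def2-SVP//B3LYP-D3(BJ)/def2-SVP, in electronic energy in the gas phase, moves the barrier, counted from the separated molecules, by 0.3 kcal/mol, which counts as about the same.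

What about the medium, the last thing on our list? Two continuum models of one solvent come next, then two of another. Going from the gas phase to a conductor-like polarizable continuum model of acetonitrile at B3LYP-D3(BJ)/def2-SVP, in electronic energy, raises the barrier, counted from the separated molecules, by 6.1 kcal/mol, and going from the gas phase to the SMD (solvation model based on density) continuum model of acetonitrile at B3LYP-D3(BJ)/def2-SVP, in electronic energy, raises the barrier, counted from the separated molecules, by 4.4 kcal/mol. The second solvent comes next. Going from the gas phase to a conductor-like polarizable continuum model of toluene at B3LYP-D3(BJ)/def2-SVP, in electronic energy, raises the barrier, counted from the separated molecules, by 3.4 kcal/mol, and going from the gas phase to the SMD (solvation model based on density) continuum model of toluene at B3LYP-D3(BJ)/def2-SVP, in electronic energy, raises the barrier, counted from the separated molecules, by 1.5 kcal/mol.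

Where does the step lead? It ends at the closed ring `CCN(C)c1ncn[nH]1`. The step has a reaction energy of -76.2 kcal/mol in electronic energy between the minima at the two ends of the path at B3LYP-D3(BJ)/def2-SVP in the gas phase. The same path has a reaction energy of -81.0 kcal/mol in electronic energy between the minima at the two ends of the path at ωB97M-V/def2-TZVP//B3LYP-D3(BJ)/def2-SVP in the gas phase.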